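`Clc1ccc(S[C:8]([O:9][CH2:7][CH:1]=[CH2:5])=[S:3])cc1`

The ring of atoms in which the bonds change runs through S3, C8, O9, C7, C1 and C5, and it exists as a ring of six atoms at the saddle point of this step: `Clc1ccc(S[C:8]([O:9][CH2:7][CH:1]=[CH2:5])=[S:3])cc1>>Clc1ccc(S[C:8](=[O:9])[S:3][CH2:5][CH:1]=[CH2:7])cc1`. The step drawn here, read from left to right, is a concerted [3,3] rearrangement of an O-allylic thiono compound to the S-allylic thiolo compound.

At the left end of the arrow these atoms form an open chain. C8 is the carbon of the thiono group: it carries S3 by a double bond, O9 by a single bond, and, by a third bond, a sulfur atom that bears a benzene ring. O9 carries the allyl group, a chain of three carbons. C7 is the methylene carbon attached to O9, C1 is a carbon with one hydrogen, and C5 is the terminal methylene carbon, joined to C1 by a double bond. At the right end of the arrow the three carbons again form an allyl group, now attached through its other terminus. C5 is the methylene carbon on S3, and C7 is the terminal methylene carbon, double bonded to C1. C8 now holds O9 by a double bond and S3 by a single bond, and the product has two sulfur atoms on one carbonyl carbon.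

Setting the two ends side by side gives the changes. S3-C5 forms, and O9-C7 breaks. C8-O9 rises to a double bond, and S3-C8 drops to a single bond. In the allyl chain, C7-C1 rises to a double bond, and C1-C5 drops to a single bond. The double bond on C8 thus passes from sulfur to oxygen, and the double bond of the chain passes to the other side of C1. At the saddle point the six atoms of the ring lie roughly as in the boat form of cyclohexane, not as in its chair form.

The allyl chain bears hydrogens alone: two on C7, one on C1 and two on C5. Every group beyond hydrogen stands on C8. The sulfur atom attached there stays bonded to C8 and to the benzene ring at both ends of the arrow, and that benzene ring bears a chlorine atom para to this sulfur, outside the six reacting atoms.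

Energies are electronic, at B3LYP-D3(BJ)/def2-SVP in the gas phase, counted from the minimum at the reactant end of the path; how far a bond has come means the share made of its change in Wiberg bond order between the path's two ends. This step's barrier is 24.9 kcal/mol and its reaction energy -13.9 kcal/mol. At the saddle point S3-C5 measures 2.59 Å (bond order 0.30) and O9-C7 measures 1.90 Å (bond order 0.42). 41%: so far, on the mean, the two forming and breaking bonds have come at the saddle point; over 205 steps of the class, computed alike, the median is 42%, and the middle eight tenths run from 40% to 44%: this step lies at the lower edge of that span, within a point of its end. Up to a reaction energy of -11.7 kcal/mol, their median, these steps make up the more downhill half, with saddle points at a median of 41%; the other half at 43%: 2 points apart, the more downhill half the less far along, but step by step the tie is weak (a correlation of +0.47 between reaction energy and progress; under +0.50): in this class the two halves do not part clearly; this step is of the more downhill half. Three classes computed alike, in the order of their median reaction energies, each with that median and with the median of how far the bonds have come at its saddle points: 258 steps of the kind a 1,3-dipolar cycloaddition of a nitrone to an alkyne: -43.2 kcal/mol, 31%; this step's own class, 205 steps: -11.7 kcal/mol, 42%; 113 steps of the kind a loss of dihydrogen from a cyclohexa-1,4-diene to an arene: -2.4 kcal/mol, 48%. Of every 100 steps of this step's class 0 have the bond in S3-C5's place further along at the saddle point, 77 the one in O9-C7's place, and in 23 the two are level or no call can be made; in this step O9-C7 is the further along. Eight of ten or more of the steps of this step's class keep within 2 points of its median; allow for as much on a next step of the class.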